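The bonds to be made and broken are named by the atom labels of the reaction `[CH:1]#[N+:4][CH2-:5].CO[C@H](C)[CH:9]=[O:7]>>CO[C@H](C)[C@@H:9]1[CH:1]=[N:4][CH2:5][O:7]1`. As drawn, from left to right, this step is a 1,3-dipolar cycloaddition of a nitrile ylide to a carbonyl group. Two bonds form, C1-C9 and C5-O7. The carbon-oxygen double bond of the aldehyde, C9-O7, drops to a single bond. On the left stands the nitrile ylide `[CH:1]#[N+:4][CH2-:5]`: C1 carries one hydrogen and a triple bond to N4, N4 bears the formal positive charge, and C5 is a methylene end with the formal negative charge. Its partner is the aldehyde `CO[C@H](C)[CH:9]=[O:7]`, whose C9 carries one hydrogen and a stereogenic carbon with a methoxy group and a methyl group. On the right stands `CO[C@H](C)[C@@H:9]1[CH:1]=[N:4][CH2:5][O:7]1`, a neutral five-membered ring of three carbons, one nitrogen and one oxygen. In it, C1 has a double bond to N4, C5 is a methylene group between N4 and O7, and C9 is a new stereocentre. Both levels are run on one set of geometries, from B3LYP-D3(BJ)/def2-SVP; a reaction energy is the difference between the separate, relaxed molecules of the two sides; the energies are electronic, in the gas phase. From M06-2X/def2-TZVP to ωB97M-V/def2-TZVP this step's reaction energy goes from -62.0 kcal/mol to -63.1 kcal/mol; the shift is -1.1 kcal/mol. Within the class, over 51 counted steps, the median shift is -1.4 kcal/mol, with eight of ten between -1.8 kcal/mol and -1.0 kcal/mol; this step is among those counted and lies inside that span. With a further step of this class in hand, take 1.4 kcal/mol off the value at M06-2X/def2-TZVP, and the result estimates that step's reaction energy at ωB97M-V/def2-TZVP, usually to within 0.4 kcal/mol, that span's farthest reach from its median; the margin is on the shift between the two levels alone, not on how accurate either level is. On this step: -62.0 kcal/mol less 1.4 kcal/mol gives -63.4 kcal/mol; at ωB97M-V/def2-TZVP the calculation gives -63.1 kcal/mol, 0.3 kcal/mol away, inside the margin.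

How often such an estimate holds was counted on some computed cases of the class; for further cases it may hold less often.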